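The groups on the reacting atoms come straight off the drawing, `[H]/[N:9]=[C:1](\C)CC.C[CH2:7][OH:3]>>CC[C:1](C)([NH:9][CH2:7]C)[OH:3]`: C1, the imine carbon, bears a methyl and an ethyl group and is doubly bonded to N9, which bears a hydrogen; C7, the methylene carbon of ethanol, bears a methyl group and is bonded to O3, the hydroxyl oxygen. The bonds that change in this step: a carbon-nitrogen bond forms, a carbon-oxygen bond forms, a carbon-oxygen bond breaks and a carbon-nitrogen double bond becomes a single bond; the members of its class, steps that start from two molecules, drawn from a public data set and recomputed here, share this pattern. Of a structure only the changing bonds, and which of them have an atom in common, decide on membership; 10 non-hydrogen atoms is the largest member's size.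

Which bonds change, and between which atoms? In ethanol, C7-O3 breaks, and the two atoms it joined end up on different atoms of the imine. C7-N9 forms, a new bond from the methylene carbon to the imine nitrogen. O3-C1 forms, a new bond from the hydroxyl oxygen to the imine carbon. C1-N9 drops to a single bond.

How are the reacting atoms arranged at the saddle point? There C1, N9, C7 and O3 form a ring of four atoms, joined in that order, with O3 closing back onto C1.

What is new in the product, `C[CH2:7][NH:9][C:1](C)([OH:3])CC`? The two molecules are now one. C1 bears a hydroxyl group and a single-bonded nitrogen, and N9 bears an ethyl group.

Both barriers count from the separated molecules, at B3LYP-D3(BJ)/def2-SVP, with geometries and harmonic frequencies of that level, as ideal gases at 298.15 K and 1 atm each; in this class two molecules meet at the saddle point. Three terms lead from the electronic barrier to the free energy of activation: zero-point energy, thermal enthalpy, and minus the temperature times the entropy, each as a change. This step's barrier: 73.3 kcal/mol in electronic energy, 85.9 kcal/mol in free energy; the correction is +12.6 kcal/mol. +13.5 kcal/mol is the entropy term by itself: where two molecules moved and turned freely, one unit does so at the saddle point, and the rest has become vibration. The class is counted over 65 steps: their median correction is +12.3 kcal/mol, and four in five of them fall between +10.7 kcal/mol and +14.0 kcal/mol; the step told here lies inside that range. Adding 12.3 kcal/mol to the electronic barrier of each of these steps gave the one in free energy to within 1.7 kcal/mol in at least four cases in five: the margin to keep. Applied here the rule yields 85.6 kcal/mol, the calculation 85.9 kcal/mol; that leaves 0.3 kcal/mol, which is inside the margin.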